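`O=[N:6][CH2:1][CH:9](O)[CH3:2]`

Look at the drawing with me: which groups sit at the reacting atoms? A nitroso group, with N6 at its centre, stands on the methylene carbon C1, and next door C9 carries a hydroxyl group, one hydrogen and the methyl carbon C2. The step as drawn is `O=[N:6][CH2:1][CH:9](O)[CH3:2]>>O[CH:9]=[CH2:1].O=[N:6][CH3:2]`. What changes in this step is this: a carbon-nitrogen bond forms, a carbon-carbon bond breaks, a carbon-nitrogen bond breaks and a carbon-carbon single bond becomes a double bond; the class of this step holds steps that start from one molecule, taken from two public data sets and computed anew, that share one pattern of such changes with it. The sorting looks at the changing bonds and at which of them share an atom, at nothing beyond in the molecule; the members hold up to 10 non-hydrogen atoms.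

What is the reactant? It is one open-chain molecule with no formal charge: three carbons in a row, C1, C9 and C2, with the nitroso group at one end of the chain and the hydroxyl group on the middle carbon. Besides N6, the only heteroatoms are the oxygen on N6 and the hydroxyl oxygen on C9. What happens to the chain? C9-C2 breaks and C2-N6 forms: the methyl group passes from C9 to N6. C1-N6 breaks as well, and C9-C1 rises to a double bond. Which atoms make up the ring at the saddle point? C1, C9, C2 and N6, a ring of four atoms. And what comes out? Two molecules: vinyl alcohol, with C1 now a methylene end, and nitrosomethane, with the methyl group on N6.

Electronic energies in the gas phase, barriers from the minimum at the reactant end of the path; both levels on geometries from B3LYP-D3(BJ)/def2-SVP. This step's barrier reads 72.2 kcal/mol at M06-2X/def2-TZVP and 72.8 kcal/mol at ωB97M-V/def2-TZVP, a move by +0.6 kcal/mol. Eight of ten of the 419 steps of its class computed alike show a move between -1.2 kcal/mol and +1.2 kcal/mol, with a median of +0.1 kcal/mol: this step lies inside that span. In the median the class hardly moves, by +0.1 kcal/mol: what matters is the allowance; for a next step computed alike expect the barrier at ωB97M-V/def2-TZVP within 1.3 kcal/mol of its barrier at M06-2X/def2-TZVP plus the class's median: eight of ten or more of the counted steps lay inside. Taken as it is, this step's barrier at M06-2X/def2-TZVP misses the one at ωB97M-V/def2-TZVP by 0.6 kcal/mol; the sum with the median, 72.3 kcal/mol, is 0.5 kcal/mol off, within the allowance. This step is one of the 419 steps counted.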